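How high is the barrier of the step `Cl[C:5]1=[CH:2][CH:3]=[CH:6]C1.Fc1ccc([CH:8]=[O:1])cc1>>Fc1ccc([C@@H:8]2[C@@:5]3(Cl)C[C@H:6]([CH:3]=[CH:2]3)[O:1]2)cc1` at five levels of theory, and what reaction energy goes with it?

C5-C8 and C6-O1 are the two bonds that form. C8-O1, C5-C2 and C3-C6 each drop to a single bond, and C2-C3 rises to a double bond. As drawn, from left to right, this step is a hetero-Diels-Alder reaction of a diene with a heterodienophile. C5 carries the chlorine atom, C8 carries the fluorinated benzene ring, and O1 is the oxygen on C8. A methylene carbon links C5 and C6 in the five-membered ring of the diene and stays as a bridge between them in the product.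

The saddle point and the minima on both sides were optimised at B3LYP-D3(BJ)/def2-SVP, and every other level here is a single point on those geometries. At the saddle point the reacting atoms form a ring of six atoms, and the shape is endo.

What does going to each other level do to the barrier? How high is the barrier at each level, and what reaction energy belongs to it? The setting, unless another is named: electronic energy, B3LYP-D3(BJ)/def2-SVP, the gas phase, with a barrier measured from the separated molecules.

The shifts come ahead of the barriers, taken by name: the two levels that share a functional, basis set by basis set, then the other two. In the first case, going from B3LYP-D3(BJ)/def2-SVP to M06-2X/6-31G(d)//B3LYP-D3(BJ)/def2-SVP, in electronic energy in the gas phase, moves the barrier, counted from the separated molecules, by 0.6 kcal/mol: the two values count as about the same. The next level differs from that one in its basis set, and going from B3LYP-D3(BJ)/def2-SVP to M06-2X/6-311+G(d,p)//B3LYP-D3(BJ)/def2-SVP, in electronic energy in the gas phase, raises the barrier, counted from the separated molecules, by 1.9 kcal/mol. Then a further functional enters, and going from B3LYP-D3(BJ)/def2-SVP to PBE0-D3(BJ)/def2-TZVP//B3LYP-D3(BJ)/def2-SVP, in electronic energy in the gas phase, moves the barrier, counted from the separated molecules, by 0.4 kcal/mol: the two values count as about the same. Finally, going from B3LYP-D3(BJ)/def2-SVP to ωB97X-D/def2-SVP//B3LYP-D3(BJ)/def2-SVP, in electronic energy in the gas phase, raises the barrier, counted from the separated molecules, by 2.9 kcal/mol.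

The barriers take the same order of levels. The geometry's own level opens with a barrier of 16.1 kcal/mol at B3LYP-D3(BJ)/def2-SVP in the gas phase, in electronic energy, above the separated molecules. The calculation next gives a barrier of 16.7 kcal/mol at M06-2X/6-31G(d)//B3LYP-D3(BJ)/def2-SVP in the gas phase, in electronic energy, above the separated molecules. Behind it stands a barrier of 18.0 kcal/mol at M06-2X/6-311+G(d,p)//B3LYP-D3(BJ)/def2-SVP in the gas phase, in electronic energy, above the separated molecules. Then comes a barrier of 16.5 kcal/mol at PBE0-D3(BJ)/def2-TZVP//B3LYP-D3(BJ)/def2-SVP in the gas phase, in electronic energy, above the separated molecules. The series closes with a barrier of 19.0 kcal/mol at ωB97X-D/def2-SVP//B3LYP-D3(BJ)/def2-SVP in the gas phase, in electronic energy, above the separated molecules.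

Now the reaction energies, in that order once more. The geometry's own level yields a -6.7 kcal/mol reaction energy at B3LYP-D3(BJ)/def2-SVP in the gas phase, in electronic energy, between the separate, relaxed molecules of the two sides. Next stands a -13.5 kcal/mol reaction energy at M06-2X/6-31G(d)//B3LYP-D3(BJ)/def2-SVP in the gas phase, in electronic energy, between the separate, relaxed molecules of the two sides. Then comes a -10.5 kcal/mol reaction energy at M06-2X/6-311+G(d,p)//B3LYP-D3(BJ)/def2-SVP in the gas phase, in electronic energy, between the separate, relaxed molecules of the two sides. After that comes a -9.8 kcal/mol reaction energy at PBE0-D3(BJ)/def2-TZVP//B3LYP-D3(BJ)/def2-SVP in the gas phase, in electronic energy, between the separate, relaxed molecules of the two sides. The series closes with a -11.4 kcal/mol reaction energy at ωB97X-D/def2-SVP//B3LYP-D3(BJ)/def2-SVP in the gas phase, in electronic energy, between the separate, relaxed molecules of the two sides.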